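First the drawn structures: `c12nc[nH]c1nc(nc2NC1CC1)NC(=O)c1ccc(-[c:3]2[n:10][n:2][c:6](C)[n:8][n:1]2)cc1.O(C)[CH:4]=[CH2:11]>>[CH2:11]1[C@@:3]2([N:10]=[N:2][C@@:6]([C@@H:4]1OC)(C)[N:8]=[N:1]2)c1ccc(cc1)C(=O)Nc1nc(NC2CC2)c2nc[nH]c2n1`. The substrate carries a six-membered ring of four nitrogens and two carbons. That ring runs C6, N8, N1, C3, N10, N2, with a methyl group on C6 and an aryl group on C3. The methyl vinyl ether has its methoxy group on C4, and C11 is its terminal methylene. In the product, C3-C11 and C6-C4 are new bonds and C11-C4 is a single bond. There, N8-N1 and N10-N2 are double bonds, and N1-C3, C3-N10, C6-N8 and C6-N2 are single bonds. In kind, the step is a cycloaddition of an alkene to a tetrazine, as far as the bicycle that still holds nitrogen.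

What has to be known? How high is the climb, and how long are C3-C11 and C6-C4 at the transition state?

The forecaster was given the structures, the changing bonds, the method and what was asked, and no number. The forecaster reasoned that the methoxy group would push electron density onto C11. It thought that the oxygen lone pair would stabilise cationic character on C4. The forecaster reasoned that C3 would be the more electrophilic ring carbon because the aryl ring could delocalise charge, but this premise is probably mistaken, as such delocalisation would favour attack at C6. The forecaster argued that the methyl group on C6 would donate slightly. The forecaster therefore expected one concerted step with a fairly advanced C3-C11 and a clearly longer C6-C4 at the transition state.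

And the barrier? The forecaster judged the substrate only moderately activated. It thought that the ring would give up some stabilisation at the transition state. It reasoned that the ether's donation would help. It also reasoned that the gas phase would give no help to a polarised transition state.

With the forecast stated, the calculation can speak. The neural network potential OrbMol v2 produced energies and structures. The potential approximates ωB97M-V with def2-TZVPD. A small network taught on related steps at the potential's target DFT level corrected both geometries and energies. The measure is gas-phase electronic energy, from the complex of both partners.

How high is the climb? The calculation arrives at a 21.8 kcal/mol barrier. The blind forecast of 17.0 kcal/mol for the barrier proved 4.8 kcal/mol too low. Next comes a -10.1 kcal/mol reaction energy, between the minima at either end. A single arrangement and conformer of the partners was followed, and a lower one is not ruled out.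

What must be asked of the saddle point itself? Two terms need fixing here: GFN2-xTB supplied the Wiberg bond orders and the charges. Which way has charge moved between the partners? The substrate has taken up electron density at the saddle point, and the methyl vinyl ether has given up electron density at the saddle point.

What remains of the ring's carbon-nitrogen bonds? Around C3 the calculation yields an N1-C3 bond order of 1.17 in the transition state and a C3-N10 bond order of 1.19. Around C6 stand a C6-N8 bond order of 1.25 and a C6-N2 bond order of 1.25. The two nitrogen pairs carry an N8-N1 bond order of 1.56 and an N10-N2 bond order of 1.54. The alkene carbons show a C11-C4 bond order of 1.44. And the new bonds? They stand at a C3-C11 bond order of 0.41 and a C6-C4 bond order of 0.25.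

That leaves the lengths, and a distance means something only beside a reference. The reference values are a C3-C11 distance of 1.55 Å at the path's end and a C6-C4 distance of 1.56 Å at the path's end. Back at the transition state, the computed structure shows C3-C11 of length 2.00 Å at the saddle point. The forecast of 2.05 Å for C3-C11 proved 0.05 Å too long. The other new bond shows C6-C4 measuring 2.21 Å in the transition structure. The forecast of 2.45 Å for C6-C4 ended up 0.24 Å too long.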